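`O=[c:5]1[o:1][n:6][c:2](-[c:9]2ccc(Cl)o2)[o:7]1`

I need one new bond, C9-N6, and three broken ones, C9-C2, N6-O1 and C5-O7, to get through this step: `O=[c:5]1[o:1][n:6][c:2](-[c:9]2ccc(Cl)o2)[o:7]1>>O=[C:5]=[O:1].Clc1cc[c:9]([N:6]=[C:2]=[O:7])o1`. As drawn, from left to right, this step is a loss of carbon dioxide from a dioxazolone to an isocyanate (the Lossen type).

Now I read the left side. I count five atoms in the central ring of the reactant. Going round it, I meet C5, O1, N6, C2 and O7. C5 also carries a carbonyl oxygen. C2 carries C9, and C9 belongs to the chlorinated furan ring. N6 has no bond to C9 on this side.

Now the right side. C5 and O1 have left as carbon dioxide, `O=[C:5]=[O:1]`. The other product is `[O:7]=[C:2]=[N:6][c:9]1ccc(Cl)o1`, with C9 bonded to N6, N6 to C2 and C2 to O7. So C9 swaps C2 for N6. The five-membered ring is gone. C2-O7 and O1-C5 are both drawn double here. The ring has two bonds to lose, N6-O1 and C5-O7, and C9 has one to lose and one to gain. I will track these as two pairs.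

The drawing ends there, and the path is open. I fix my terms. By bond order is meant the Wiberg bond order in the IAO basis, by charge the IAO charge. Energies are given in electronic energy at B3LYP-D3(BJ)/def2-SVP in the gas phase, unless something else is named, and a barrier is counted from the minimum at the reactant end of the path.

Where does the transition state lie? The transition state lies at 32% of the stretch of the path in which the bonds change. I look at C9, N6, O1 and O7. 32% into the stretch of the path in which the bonds change, the electronic energy at B3LYP-D3(BJ)/def2-SVP in the gas phase stands at 39.2 kcal/mol above the minimum at the reactant end of the path; C9-N6 is 2.09 Å long (bond order 0.21), C9-C2 is 1.49 Å long (0.90), N6-O1 is 1.93 Å long (0.36), C5-O7 is 2.02 Å long (0.26).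

How high is the climb? The calculation gives a 39.2 kcal/mol barrier in electronic energy above the minimum at the reactant end of the path at B3LYP-D3(BJ)/def2-SVP in the gas phase. Beside it stands a 42.7 kcal/mol barrier in electronic energy above the minimum at the reactant end of the path at ωB97M-V/def2-TZVP//B3LYP-D3(BJ)/def2-SVP in the gas phase.

How far have the bonds come at the transition state? Judged by how far the bond changes have come, the transition state is central. Is C5-O7 further along there than C9-N6? C5-O7 is further along than C9-N6 at the transition state. And N6-O1 against C9-C2? At the transition state, C9-C2 is less advanced than N6-O1.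

The path runs in one stage. Do the bonds change together or one after the other? Along the path C5-O7 changes before C9-N6, and along the path C9-C2 lags behind N6-O1. Where does C9-N6 reach the midpoint of its change? C9-N6 reaches half of its change at 54% of the stretch of the path in which the bonds change. And C5-O7? C5-O7 reaches half of its change at 19% of that stretch.

I turn to C9, the atom that swaps C2 for N6, and read C9-N6 and C9-C2. 99% into the stretch of the path in which the bonds change, the electronic energy at B3LYP-D3(BJ)/def2-SVP in the gas phase stands at 20.1 kcal/mol below the minimum at the reactant end of the path; C9-N6 is 1.41 Å long (bond order 0.97), C9-C2 is 2.02 Å long (0.09), N6-O1 is 2.71 Å long (0.00), C5-O7 is 2.58 Å long (0.01). The point at 99% of that stretch is not the path's end: its energy stands 27.2 kcal/mol above the minimum at the product end of the path. The step carries a reaction energy of -47.3 kcal/mol in electronic energy between the minima at the two ends of the path at B3LYP-D3(BJ)/def2-SVP in the gas phase.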